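`C[Se@@:7]([CH2:3][C:9](c1ccccc1)=[CH2:2])=[O:1]`

On the selenium Se7 of `[CH2:2]=[C:9]([CH2:3][Se@:7](C)=[O:1])c1ccccc1` sit a methyl group, the oxygen O1 and the methylene carbon C3. C3 is bonded to C9, and C9 carries a phenyl ring and, by a double bond, the methylene end C2. The partner `[CH2:2]=[C:9]([CH2:3][Se@:7](C)=[O:1])c1ncco1` has an oxazol-2-yl ring on C9 in place of the phenyl ring and is otherwise the same.

What happens to these atoms? The phenyl member is drawn as `C[Se@@:7]([CH2:3][C:9](c1ccccc1)=[CH2:2])=[O:1]>>C[Se:7][O:1][CH2:2][C:9](c1ccccc1)=[CH2:3]`. C2-O1 forms and C3-Se7 breaks, and the reacting atoms make a ring of five at the transition state. C9-C3 rises to a double bond, and C2-C9 and O1-Se7 each drop to a single bond. The varied group stands next to both C2 and C3, on an atom that is the end of neither the bond that forms nor the bond that breaks.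

What should this change do to the barrier? The forecaster reasoned that C9 would stay conjugated with either ring, so that neither ring would be strongly engaged in the bond changes. The forecaster expected the difference to lie in the reactant. It reasoned that the oxazol-2-yl nitrogen could sit close to selenium and lower the energy of the best reactant conformer. That contact should be largely lost at the transition state, and the phenyl ring would offer no such contact. The forecaster expected the phenyl member to have the lower barrier, and it guessed a figure for the gap.

What follows is electronic energy at ωB97M-V/def2-TZVP on geometries from B3LYP-D3(BJ)/def2-SVP in the gas phase wherever nothing else is named, with each barrier counted from the reactant at its lowest located minimum. The blind forecast that the phenyl member would have the lower barrier does not hold: the barrier in electronic energy above the reactant at its lowest located minimum at ωB97M-V/def2-TZVP//B3LYP-D3(BJ)/def2-SVP in the gas phase for the phenyl member, 17.6 kcal/mol, is higher than that for the oxazol-2-yl member, 16.4 kcal/mol. As to the size of the gap, the blind forecast of 1.5 kcal/mol for the gap by which the phenyl member would lie below the other, both barriers taken in electronic energy above the reactant at its lowest located minimum at ωB97M-V/def2-TZVP//B3LYP-D3(BJ)/def2-SVP in the gas phase, came out 2.7 kcal/mol too large. In the calculation, the barrier in electronic energy above the reactant at its lowest located minimum at ωB97M-V/def2-TZVP//B3LYP-D3(BJ)/def2-SVP in the gas phase of the phenyl member lies 1.2 kcal/mol above that of the oxazol-2-yl member.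

What does the method used for the geometries give? The barrier in electronic energy above the reactant at its lowest located minimum at B3LYP-D3(BJ)/def2-SVP in the gas phase for the oxazol-2-yl member, 9.2 kcal/mol, and that for the phenyl member, 9.4 kcal/mol, are about the same.

What do the two transition states look like? Take C2-O1 to begin with, the bond that reaches the alkene end beside the changed group. In the optimised structures, C2-O1 at the transition state of the oxazol-2-yl member, 2.04 Å, is shorter than that bond at the transition state of the phenyl member, 2.11 Å. The next bond to ask about is C3-Se7, on the other side of C9. C3-Se7 at the transition state of the phenyl member, 2.47 Å, is longer than that bond at the transition state of the oxazol-2-yl member, 2.41 Å.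

How far have the two bonds come? The bond orders are of Wiberg's kind, in the IAO basis, at B3LYP-D3(BJ)/def2-SVP. Across the pair, the mean share of their change in bond order that the two forming and breaking bonds have made at the transition state of the oxazol-2-yl member, 39%, and that at the transition state of the phenyl member, 40%, are about the same. The transition state is early in both members.

How evenly do they change? The synchronicity at the transition state of the phenyl member, 0.83, is smaller than that at the transition state of the oxazol-2-yl member, 0.95. At the transition state of the oxazol-2-yl member, C3-Se7 and C2-O1 are about equally far along.

Where does the step end? In `[CH2:3]=[C:9]([CH2:2][O:1][Se:7]C)c1ccccc1` and `[CH2:3]=[C:9]([CH2:2][O:1][Se:7]C)c1ncco1` the oxygen O1 is bonded to both C2 and Se7. The reaction energy in electronic energy between the separate, relaxed molecules of the two sides at ωB97M-V/def2-TZVP//B3LYP-D3(BJ)/def2-SVP in the gas phase for the oxazol-2-yl member, -12.0 kcal/mol, is higher than that for the phenyl member, -13.9 kcal/mol.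

Does the C2-O1 distance at the transition state go along with the barrier here?

In this pair the lower barrier in electronic energy above the reactant at its lowest located minimum at ωB97M-V/def2-TZVP//B3LYP-D3(BJ)/def2-SVP in the gas phase goes with the shorter C2-O1 distance at the transition state.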